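Two bonds have to be made in `O=[C:3]=[CH:9]Cl.CO[C:6](C)=[C:4]=O>>CO[C@@:6]1(C)[C:3](=O)[C@H:9](Cl)[C:4]1=O`: C9-C4 forms and C3-C6 forms. As drawn, from left to right, this step is a [2+2] cycloaddition of two ketenes to a cyclobutane-1,3-dione.

What are the two molecules you start from? One is `O=[C:3]=[CH:9]Cl`, a ketene with chlorine on its end carbon. Its central carbon, C3, is double-bonded to an oxygen and to C9, and C9 carries one hydrogen and the chlorine. The other is `CO[C:6](C)=[C:4]=O`, also a ketene. Its central carbon, C4, is double-bonded to an oxygen and to C6, and C6 carries a methoxy group and a methyl group.

What becomes of the double bonds between the carbons? C9-C3 drops to a single bond, and C6-C4 drops to a single bond. The carbon-oxygen double bonds at C3 and C4 stay as drawn.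

Which atom meets which? Look at the pairing: in each new bond, the central carbon of one ketene meets the end carbon of the other. C9, the end carbon of the chlorinated ketene, bonds to C4, the central carbon of its partner. C6, the end carbon of the methoxy-bearing ketene, bonds to C3.

Does any atom leave? None does, and you can count every atom of both ketenes again in `CO[C@@:6]1(C)[C:3](=O)[C@H:9](Cl)[C:4]1=O`. What is new there is a four-membered ring of carbons, running C6, C3, C9, C4, with the two ketone carbons C3 and C4 opposite each other. C6 now bears the methoxy and methyl groups on a ring carbon, C9 the hydrogen and the chlorine, and both are drawn with a defined configuration.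

Both barriers count from the separated molecules, at B3LYP-D3(BJ)/def2-SVP, with geometries and harmonic frequencies of that level, as ideal gases at 298.15 K and 1 atm each; in this class two molecules meet at the saddle point. The Gibbs free energy of activation is the electronic barrier plus the changes in zero-point energy and thermal enthalpy, plus the entropy term, which is minus the temperature times the change in entropy. This reaction's barrier: 4.4 kcal/mol in electronic energy, 18.7 kcal/mol in free energy; the correction is +14.3 kcal/mol. The entropy term alone comes to +13.9 kcal/mol: at the saddle point two molecules move as one unit, and free motion has turned into vibration. Over 99 counted reactions of the class: a median of +13.8 kcal/mol, +12.9 kcal/mol to +14.7 kcal/mol for four in five; here it lies inside that range. Adding 13.8 kcal/mol to the electronic barrier of each of these reactions gave the one in free energy to within 0.9 kcal/mol in at least four cases in five: the margin to keep. For this reaction the sum is 18.2 kcal/mol, the computed barrier 18.7 kcal/mol: a gap of 0.5 kcal/mol, inside the margin.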